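What happens to the atoms in this step, and what barrier does it have: `C/[N:3]=[CH:7]/[CH-:5][N+:1]#[C:6]c1ccc(Br)cc1>>C[n:3]1[cH:7][cH:5][n:1][c:6]1-c1ccc(Br)cc1`?

C6-N3 is the one bond that has to be made, and no bond has to be broken outright. The step drawn here, read from left to right, is a ring closure of a C-imidoyl nitrile ylide to an imidazole. In the open reactant the atoms run in a chain: a methyl group on N3, N3 double-bonded to C7, C7 single-bonded to C5, C5 bonded to N1, and N1 triple-bonded to C6. C5 carries one hydrogen and the formal negative charge, while N1 carries the formal positive charge. C7 bears one hydrogen, and C6 bears a para-bromophenyl group. The new bond joins the two ends of this chain into a ring of five atoms. In the product, drawn with no formal charges, C7-N3 drops to a single bond, C5-C7 rises to a double bond, and C6-N1 stands as a double bond in place of the triple one.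

The structures are the gas-phase ones throughout, and a solvent model is laid on them in single-point calculations; each barrier stands above the reactant at its lowest located minimum; barriers are told in electronic energy, at B3LYP-D3(BJ)/def2-SVP. From the gas phase to a conductor-like polarizable continuum model of toluene this step's barrier goes from 2.0 kcal/mol to 2.4 kcal/mol; that makes a shift of +0.4 kcal/mol. In the class as counted, 64 steps, the shift of the barrier has +0.5 kcal/mol as its median and +0.2 kcal/mol to +0.8 kcal/mol as the span of eight in ten; this step belongs to those counted and lies within that span. Where a further step of this class comes in, to get the barrier in the conductor-like model of toluene, add 0.5 kcal/mol to the one in the gas phase; the margin on that is 0.3 kcal/mol, the span's greatest distance from the median; such a margin leaves the continuum model's own error aside; with 0.3 kcal/mol of margin on 0.5 kcal/mol, eight cases of ten share the sign of the shift, while its size runs from +0.2 kcal/mol to +0.8 kcal/mol. Taking this step as the case, 2.0 kcal/mol plus 0.5 kcal/mol is 2.5 kcal/mol, beside 2.4 kcal/mol computed in the conductor-like model of toluene; the gap, 0.1 kcal/mol, lies inside the margin; had nothing been added, 0.4 kcal/mol would lie between the two.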